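`[RhH2+:4]<-1<-2(<-[P:3](CC[P:7]2(C)C)(C)C)(<-[OH:5]C)<-[CH:1](=[CH2:8]1)CN(C1=[N:6]CCN1)c1c(cccc1Cl)Cl`

Our organic partner is a terminal alkene, C1 and C8, held side-on by Rh4, and from C1 a methylene group leads to a nitrogen that carries a dichlorophenyl ring and an imidazoline ring containing N6: `[RhH2+:4]<-1<-2(<-[P:3](CC[P:7]2(C)C)(C)C)(<-[OH:5]C)<-[CH:1](=[CH2:8]1)CN(C1=[N:6]CCN1)c1c(cccc1Cl)Cl>>[RhH+:4]<-1([C@@H:1](CN(C2NCC[N:6]=2)c2c(cccc2Cl)Cl)[CH3:8])(<-[P:7](CC[P:3]1(C)C)(C)C)<-[OH:5]C`. The drawing shows an insertion of an alkene into one rhodium-hydrogen bond of a cationic dihydride. The ligands of Rh4 at the start include bis(dimethylphosphino)ethane and methanol. We mark H4 on Rh4 as the atom that moves, C8 as the carbon that receives it, and H5 as the hydrogen on the methanol oxygen. Behind energies and coordinates stands a neural network potential, OrbMol v2. The system bears a single positive charge in all, and the counterion was left out. C8-H4 forms, and Rh4-H4 and Rh4-C8 pass into an agostic contact.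

We now put our questions on the board. Does H4 leave the metal entirely? Must the alkene turn before H4 can reach C8? Does H5 stay near N6 as the step proceeds? It is not drawn, but at the end H4 and C8 are still held by Rh4, an agostic contact. At the start the alkene is already lined up with the bond from Rh4 to H4. The distance H5···N6 stays at 1.6 Å throughout.

Next we follow the atoms that move, taking each contact in turn along the path. At the start Rh4-H4 is 1.58 Å, at the saddle point 1.62 Å, at the end 1.84 Å. Rh4-C8 passes from 2.25 Å through 2.23 Å at the saddle to 2.32 Å. At the end C8-H4 stands at 1.19 Å. No length is given for C8-H4 at the transition state, where the method is less sure. We turn to the carbon frame of the former alkene and its link to the metal. C1-C8 is 1.38 Å at the start, 1.42 Å at the saddle and 1.49 Å at the end. Rh4-C1 is 2.16 Å in the transition state and 2.07 Å at the end. Then we read the two phosphorus atoms of the chelate, one at a time. At the start Rh4-P3 is 2.36 Å, at the saddle point 2.31 Å, at the end 2.22 Å. At the start Rh4-P7 is 2.26 Å, at the saddle point 2.30 Å, at the end 2.35 Å.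

Before we write any energies, we set down how they were obtained. OrbMol v2 aims to copy ωB97M-V/def2-TZVPD; a small network trained at that level on similar steps corrected the electronic energies. The electronic energies contain no zero-point energy, while a hydrogen moves in this step. The zero is the starting minimum, with gas-phase electronic energy. The board now carries a climb of 4.0 kcal/mol to the saddle point. A single starting conformer stands behind the barrier. The end lies 1.6 kcal/mol below the start. Beside these figures we write a return barrier of 5.6 kcal/mol. Forms with the ligands rearranged were not computed. The remaining steps of the cycle were not computed.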